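As drawn in `CCc1cccc[c:8]1[O:9]/[C:1](C)=[N:4]/C>>CCc1cccc[c:8]1[N:4](C)[C:1](C)=[O:9]`, the reacting carbon C8 belongs to a benzene ring, and the ring atom next to it carries an ethyl group. As drawn, from left to right, this step is a Chapman rearrangement. On the left, C8 carries O9, and O9 is joined to C1. C1 bears a methyl group and is double-bonded to N4, and N4 bears a methyl group of its own, which makes the reactant an aryl imidate. N4 has no bond to the ring in this structure: C8, O9, C1 and N4 form a chain of four atoms. On the right stands an amide, in which N4 holds three carbons: C8, C1 and its methyl carbon. C1 carries O9 and its methyl group. The new bond C8-N4 forms and C8-O9 breaks, and the ring carbon C8 has nitrogen as its partner in place of oxygen. O9-C1 rises to a double bond, and C1-N4 drops to a single bond. The two structures are isomers. Each barrier stands above the reactant at its lowest located minimum; a solvent model enters by single points alone, on the geometries optimised in the gas phase; every barrier here is an electronic energy at B3LYP-D3(BJ)/def2-SVP. The barrier of this step is 41.2 kcal/mol in the gas phase, 40.5 kcal/mol in a conductor-like polarizable continuum model of toluene: a change of -0.7 kcal/mol. Among the steps counted for the class, 151 in all, the shift of the barrier has -1.1 kcal/mol as its median and -1.9 kcal/mol to -0.6 kcal/mol as the span of eight in ten; this step belongs to those counted and lies within that span. Should a further step of the class come up, the estimate of the barrier in the conductor-like model of toluene is the value in the gas phase less 1.1 kcal/mol, in most cases within 0.8 kcal/mol, the farthest that the span runs from its median; what the margin covers is the shift's spread among the counted steps, not a model's error; the margin of this class is larger than half of its median shift (0.8 kcal/mol against 1.1 kcal/mol): in eight of ten counted steps the barrier shifts the same way, by -1.9 kcal/mol at one end and -0.6 kcal/mol at the other. This step's barrier by the rule is 41.2 kcal/mol less 1.1 kcal/mol, which is 40.1 kcal/mol, beside 40.5 kcal/mol computed in the conductor-like model of toluene, so that 0.4 kcal/mol lies between the two, inside the margin; had nothing been taken off, 0.7 kcal/mol would lie between the two.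

How often such an estimate holds was counted on some computed cases of the class; for further cases it may hold less often.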